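The forecaster could see the two drawn structures, the list of bonds that change, the method and the medium. It could see no energy, no distance and no bond order from the calculation. The case is `C=[C:6]([O:5]C)[CH:2]=[C:8](N)N>>C=[C:6]=[CH:2][C:8](N)(N)[O:5]C`. In the reactant `C=[C:6]([CH:2]=[C:8](N)N)[O:5]C` the methoxy oxygen O5 sits on C6, and C8 carries two amino groups. In the product `C=[C:6]=[CH:2][C:8](N)(N)[O:5]C` the oxygen sits on C8, next to both amino groups. The bond C8-O5 forms and the bond C6-O5 breaks. C2 lies between C6 and C8, so the reacting atoms C6, C2, C8 and O5 close a ring of four atoms at the transition state.

The forecaster reasoned that a shift of an alkoxy group through such a ring would be difficult in itself. It pictured the lone pairs of the two amino groups pushing density toward C2 and onward, so that the oxygen would leave C6 as a methoxide-like fragment. It expected the carbon C8 to take on positive character and then to capture the oxygen. The forecaster thought that this separation of charge would go unsupported by any surrounding medium, and that the amino groups would nevertheless ease the climb. Its figure for the barrier should be read against that reasoning. On the placement of the transition state, the forecaster argued that the product would give up the conjugation of the reactant and would therefore lie above it. It inferred that the transition state would be late. For the two partial bonds to oxygen, the forecaster expected the breaking bond to be the longer of the pair.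

The geometry comes first. At the saddle point the calculation gives lengths of 2.08 Å for C8-O5 and 1.97 Å for C6-O5 at the transition state. The forecast that the breaking bond would be the longer of the pair does not hold. For reference, the calculation gives a C6-O5 distance of 1.38 Å at the reactant end of the path and a C8-O5 distance of 1.44 Å at the product end of the path. On the electronic description, the charges are IAO charges and the bond orders are of Wiberg's kind, in the IAO basis, at B3LYP-D3(BJ)/def2-SVP. The oxygen carries a charge of -0.34 e on O5 at the reactant end of the path and a charge of -0.54 e on O5 at the transition state. For the carbon that receives it, the calculation gives a charge of 0.25 e on C8 at the reactant end of the path and a charge of 0.38 e on C8 at the transition state. The two bonds to oxygen show a bond order of 0.28 for C8-O5 and a bond order of 0.35 for C6-O5. Expressed as progress, C8-O5 stands at 32% of its change in bond order, and C6-O5 stands at 66% of its change in bond order. Over both bonds, the two forming and breaking bonds have made 49% of their change in bond order on average. As for the course of the path, along the path the bonds change in one stage.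

The question of height can now be taken up. By convention, energies are given in electronic energy at ωB97M-V/def2-TZVP//B3LYP-D3(BJ)/def2-SVP in the gas phase, unless something else is named, and a barrier is counted from the minimum at the reactant end of the path. The calculation gives a barrier of 64.9 kcal/mol in electronic energy above the minimum at the reactant end of the path at ωB97M-V/def2-TZVP//B3LYP-D3(BJ)/def2-SVP in the gas phase. For the step as a whole it gives a reaction energy of 24.5 kcal/mol in electronic energy between the minima at the two ends of the path at ωB97M-V/def2-TZVP//B3LYP-D3(BJ)/def2-SVP in the gas phase.

The verdicts are taken item by item. On the forming bond: the blind forecast of 1.95 Å for C8-O5 at the transition state came out 0.13 Å too short, which counts as a hit. On the breaking bond: the forecast of 2.10 Å for C6-O5 came out 0.13 Å too long, which counts as a hit. On the placement of the saddle point: the blind forecast that the transition state would be late does not hold: this is a central transition state. On the height of the climb: the blind forecast of 37.0 kcal/mol for the barrier in electronic energy above the minimum at the reactant end of the path at ωB97M-V/def2-TZVP//B3LYP-D3(BJ)/def2-SVP in the gas phase came out 27.9 kcal/mol too low.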